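`C[Si](C)(C)O[C@H:8]1[CH2:1][CH:4]=[N:6]1`

The structures alone already say a good deal. The reactant is a four-membered ring of three carbons and one nitrogen, and its single substituent is a trimethylsilyloxy group on C8. That carbon is saturated and sits between the methylene carbon C1 and the ring nitrogen N6, while N6 is double-bonded to C4, which carries one hydrogen. The step as drawn is `C[Si](C)(C)O[C@H:8]1[CH2:1][CH:4]=[N:6]1>>C[Si](C)(C)O/[CH:8]=[N:6]\[CH:4]=[CH2:1]`.

As drawn, from left to right, this step is a four-electron ring opening of a 1-azetine.

Reading across the arrow, C1-C8 breaks, C1-C4 rises to a double bond, N6-C8 rises to a double bond, and C4-N6 drops to a single bond. The silyloxy oxygen stays on C8, and C4 and C1 end up as a vinyl group on the nitrogen of an open chain.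

The saddle point and the minima on both sides were optimised at B3LYP-D3(BJ)/def2-SVP, and every other level discussed here is a single point on those geometries. Two questions are open for this one saddle point. How high does it stand at each level, and what does each of the other levels do to the figure from the geometry's own level? What follows is electronic energy at B3LYP-D3(BJ)/def2-SVP in the gas phase wherever nothing else is named, with each barrier counted from the reactant at its lowest located minimum.

The shifts come before the barriers themselves, beginning with the two levels that share a functional and differ in basis set. In the calculation, in electronic energy in the gas phase, the change from B3LYP-D3(BJ)/def2-SVP to M06-2X/6-311+G(d,p)//B3LYP-D3(BJ)/def2-SVP raises the barrier, counted from the reactant at its lowest located minimum, by 4.3 kcal/mol. With the second of these basis sets, in electronic energy in the gas phase, the change from B3LYP-D3(BJ)/def2-SVP to M06-2X/def2-TZVP//B3LYP-D3(BJ)/def2-SVP raises the barrier, counted from the reactant at its lowest located minimum, by 4.3 kcal/mol. The remaining level brings in another functional, and here in electronic energy in the gas phase, the change from B3LYP-D3(BJ)/def2-SVP to PBE0-D3(BJ)/def2-TZVP//B3LYP-D3(BJ)/def2-SVP raises the barrier, counted from the reactant at its lowest located minimum, by 2.7 kcal/mol.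

As for the height of the saddle point above the ring, the barrier in electronic energy above the reactant at its lowest located minimum in the gas phase, always with the saddle point and the minima on both sides as optimised at B3LYP-D3(BJ)/def2-SVP, comes to 37.8 kcal/mol at B3LYP-D3(BJ)/def2-SVP, 42.1 kcal/mol at M06-2X/6-311+G(d,p), 42.0 kcal/mol at M06-2X/def2-TZVP and 40.5 kcal/mol at PBE0-D3(BJ)/def2-TZVP.

Now the two ends of the step, the open chain set against the ring. The geometry's own level places the pair at a -15.4 kcal/mol reaction energy in electronic energy between the separate, relaxed molecules of the two sides at B3LYP-D3(BJ)/def2-SVP in the gas phase. Next stands a -11.3 kcal/mol reaction energy in electronic energy between the separate, relaxed molecules of the two sides at M06-2X/6-311+G(d,p)//B3LYP-D3(BJ)/def2-SVP in the gas phase. The second basis set brings a -12.1 kcal/mol reaction energy in electronic energy between the separate, relaxed molecules of the two sides at M06-2X/def2-TZVP//B3LYP-D3(BJ)/def2-SVP in the gas phase. The remaining level closes the series with a -11.3 kcal/mol reaction energy in electronic energy between the separate, relaxed molecules of the two sides at PBE0-D3(BJ)/def2-TZVP//B3LYP-D3(BJ)/def2-SVP in the gas phase.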